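On first seeing the two structures, the forecaster thought of a ring contraction. You can read the same thing off the drawing yourself. The reactant `C[c:7]1[nH][c:6](=O)[o:9][c:1]1O` is a single ring that holds one nitrogen and one oxygen. C6 is the carbonyl carbon, held between the ring nitrogen and O9. C7 carries the methyl group, and C1 carries the hydroxyl group. In the product `C[C@@:7]1([C:1](O)=[O:9])N[C:6]1=O` the ring is made of C7, the nitrogen and C6, and C1 stands outside it as the carbon of a carboxylic acid group.

Which bonds must change? C6-O9 breaks and C6-C7 forms. The reacting atoms C6, O9, C1 and C7 make up a ring of four atoms at the transition state.

How high did the forecaster think the climb would be? The forecaster reasoned that the ring of the reactant would give up its cyclic delocalisation on the way. It thought that the small ring of the product would be costly to build. It reasoned that C7 would have to go from a flat ring carbon to a quaternary centre. The forecaster held that the nitrogen lone pair and the hydroxyl group on C1 could soften the shift. It expected an unfavourable move of an acyl carbon onto carbon all the same. And where on the path would the transition state sit? The forecaster assumed that the product would lie high above the reactant, so it expected a late transition state. The new bond to C7 should then have been advanced, and the bond to O9 was expected to be stretched yet still interacting.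

Now to the calculation, and geometry comes before energy. The saddle point has 2.17 Å for C6-C7 and 2.21 Å for C6-O9 at the transition state. For scale, the calculation gives C6-O9 at 1.39 Å at the reactant end of the path, and it gives C6-C7 at 1.50 Å at the product end of the path.

How far has each bond gone? A word on the bookkeeping: the charges are IAO charges and the bond orders are of Wiberg's kind, in the IAO basis, at B3LYP-D3(BJ)/def2-SVP. By that count, C6-O9 has covered 84% of the way to its product bond order at the transition state, while C6-C7 has covered 14% of the way to its product bond order. On the sequence, along the path C6-O9 changes before C6-C7, and the path has a single stage. The average is the next thing to ask for: the two forming and breaking bonds have made 49% of their change in bond order on average at the transition state. What happens to the charge on the oxygen? The calculation gives O9 with a charge of -0.33 e at the reactant end of the path and then O9 with a charge of -0.56 e at the transition state.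

You now need an energy, and a convention with it: what follows is electronic energy at ωB97M-V/def2-TZVP on geometries from B3LYP-D3(BJ)/def2-SVP in the gas phase wherever nothing else is named, with each barrier counted from the minimum at the reactant end of the path. The calculation gives a 49.2 kcal/mol barrier in electronic energy above the minimum at the reactant end of the path at ωB97M-V/def2-TZVP//B3LYP-D3(BJ)/def2-SVP in the gas phase. For the step as a whole it gives a reaction energy of 20.1 kcal/mol in electronic energy between the minima at the two ends of the path at ωB97M-V/def2-TZVP//B3LYP-D3(BJ)/def2-SVP in the gas phase.

Take the guesses one at a time. On the height of the climb, the blind forecast of 62.0 kcal/mol for the barrier in electronic energy above the minimum at the reactant end of the path at ωB97M-V/def2-TZVP//B3LYP-D3(BJ)/def2-SVP in the gas phase came out 12.8 kcal/mol too high. On the forming bond, the blind forecast of 1.80 Å for C6-C7 at the transition state came out 0.37 Å too short. On the breaking bond, the forecast of 1.95 Å for C6-O9 came out 0.26 Å too short. On the place of the saddle point along the path, the blind forecast that the transition state would be late does not hold: the transition state is central.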